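Which bonds are new and which are gone in `c1ccc([C:4]#[N+:7][CH2-:6])cc1.CC[C:3]#[CH:5]>>CC[C:3]1=[CH:5][C:4](c2ccccc2)=[N:7][CH2:6]1`, and what sits at its reacting atoms? A phenyl ring sits on C4 and an ethyl group on C3, while C5 carries one hydrogen and C6 two hydrogens. The step drawn here, read from left to right, is a 1,3-dipolar cycloaddition of a nitrile ylide to an alkyne. The left side holds two molecules. In `[CH2-:6][N+:7]#[C:4]c1ccccc1`, the nitrile ylide, a carbon-nitrogen triple bond ends at N7, which bears a formal positive charge, and the neighbouring C6 bears a formal negative charge. The alkyne `[CH:5]#[C:3]CC` is a terminal one, with C5-C3 as its triple bond. The right side holds one molecule, `CC[C:3]1=[CH:5][C:4](c2ccccc2)=[N:7][CH2:6]1`, with no formal charges. Its ring has five members, four carbons and one nitrogen. C4-C5 is a new single bond, and it joins the phenyl-bearing carbon to the hydrogen-bearing end of the alkyne. C6-C3 is also a new single bond, and it joins the methylene end of the ylide to the ethyl-bearing carbon. C5-C3, a triple bond on the left, stands as a double bond on the right, and the carbon-nitrogen triple bond of the ylide stands as a carbon-nitrogen double bond. No pair of atoms bonded on the left comes apart. A reaction energy is the difference between the separate, relaxed molecules of the two sides; one set of geometries, optimised at B3LYP-D3(BJ)/def2-SVP, serves both levels; all energies are electronic energies in the gas phase. This step's reaction energy is -93.4 kcal/mol at B3LYP-D3(BJ)/def2-SVP and -87.4 kcal/mol at B3LYP-D3(BJ)/def2-TZVP: a shift of +6.0 kcal/mol. For this class (296 counted steps), the shift has a median of +5.6 kcal/mol, eight of ten from +5.1 kcal/mol to +6.4 kcal/mol; this step is among those counted and lies inside that span. For a further step in this class, add 5.6 kcal/mol to its reaction energy at B3LYP-D3(BJ)/def2-SVP to estimate the one at B3LYP-D3(BJ)/def2-TZVP, with a margin of 0.8 kcal/mol, as far as that span reaches from the median; such a margin covers the move from one level to the other and says nothing of the error left at the second. For this step the rule yields -93.4 kcal/mol plus 5.6 kcal/mol, that is -87.8 kcal/mol; at B3LYP-D3(BJ)/def2-TZVP the calculation gives -87.4 kcal/mol, a gap of 0.4 kcal/mol, inside the margin. This step's reaction energy is better taken from ωB97M-V/def2-TZVP, which on the same geometries gives -96.2 kcal/mol.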